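`CC(C)/[CH:4]=[S+:9]/[O-:2].C/[CH:6]=[CH:1]\C(F)(F)F>>CC(C)[C@@H:4]1[S:9][O:2][C@@H:6](C)[C@H:1]1C(F)(F)F`

`CC(C)/[CH:4]=[S+:9]/[O-:2].C/[CH:6]=[CH:1]\OC(F)(F)F>>CC(C)[C@@H:4]1[S:9][O:2][C@@H:6](C)[C@H:1]1OC(F)(F)F`

Taken from left to right as drawn, the one reaction is a 1,3-dipolar cycloaddition of a sulfine (a thiocarbonyl oxide) to an alkene and so is the other.

One atom separates the two reactions: the trifluoromethyl member has the trifluoromethyl group bonded to C1 through its carbon, and the trifluoromethoxy member has an oxygen atom between C1 and that same group. On the left-hand side of each reaction stand two separate molecules. One is the sulfine, the same in both members: C4 carries an isopropyl group and a double bond to S9, S9 carries the formal positive charge, and O2, bonded to S9, carries the formal negative charge. The other is the alkene, with a double bond C1-C6, a methyl group on C6 and the changed group on C1. On the right-hand side of each stands one molecule, a five-membered ring running C4, S9, O2, C6, C1 and back to C4, with both formal charges gone. In both members two bonds form, C4-C1 and O2-C6. C4-S9 drops to a single bond, and so does C1-C6. The changed group stands on C1 on both sides, so it is attached directly to an atom whose bonds change: an alkene carbon on the left, and on the right a ring carbon bonded to C4 and C6. In the trifluoromethoxy member the atom on C1 is the oxygen, and the three fluorines stand on the carbon one atom beyond it.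

What is compared throughout is the electronic reaction energy in the gas phase; the four numbers rest on the structures optimised at B3LYP-D3(BJ)/def2-SVP; a difference of 1.0 kcal/mol or less is too close to call; above that, the lower reaction energy is the more negative or less positive one; both reaction energies are defined alike: the difference between the separate, relaxed molecules of the two sides, with the left-hand side subtracted. At M06-2X/def2-TZVP the trifluoromethyl member shows a reaction energy of -38.6 kcal/mol, the trifluoromethoxy member one of -36.6 kcal/mol, so that the trifluoromethyl member lies 2.0 kcal/mol lower. The trifluoromethyl member's reaction energy at ωB97M-V/def2-TZVP amounts to -38.2 kcal/mol, the trifluoromethoxy member's to -36.3 kcal/mol; the trifluoromethyl member's reaction energy is the lower of the two, by 1.9 kcal/mol. The trifluoromethoxy member's reaction energy less the trifluoromethyl member's equals the energy of an exchange on paper, in which the trifluoromethoxy member's reaction runs forwards and the trifluoromethyl member's backwards. As the level changes, the trifluoromethyl member's reaction energy shifts by +0.4 kcal/mol, the trifluoromethoxy member's by +0.3 kcal/mol; the difference reads +2.0 kcal/mol at M06-2X/def2-TZVP and +1.9 kcal/mol at ωB97M-V/def2-TZVP and so changes by 0.1 kcal/mol. Within the class (480 counted pairs from 376 reactions), 0.3 kcal/mol is the median size of a difference's change, 0.6 kcal/mol that of a reaction energy's shift; in eight pairs out of ten the change is 0.7 kcal/mol or less; 354 pairs can be ranked at M06-2X/def2-TZVP, and at ωB97M-V/def2-TZVP the ranking is unchanged in 334, reversed in none and lost, as too close, in 20; this pair was itself counted. If the pair is a new one of this class, the difference at ωB97M-V/def2-TZVP can be put equal to the one at M06-2X/def2-TZVP, a rule that is off by 0.7 kcal/mol or less eight times out of ten; the ranking is kept in 334 of 354 ranked pairs; one reaction energy alone shifts by 0.6 kcal/mol in the median, at least double the 0.3 kcal/mol of a difference; the accuracy of either level is not what these counts test. The rule, applied to this pair, misses by 0.1 kcal/mol, within the 0.7 kcal/mol allowed; at M06-2X/def2-TZVP as at ωB97M-V/def2-TZVP, the lower reaction energy belongs to the trifluoromethyl member.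

How often such an estimate holds was counted on some computed cases of the class; for further cases it may hold less often.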